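In `C[C:4](C)(C)[CH:1](ON)[OH:2]>>C[CH:4](C)C.NO[CH:1]=[O:2]`, where C4-H2 has to be made and H2-O2 and C4-C1 have to be broken, what does each reacting atom bear at the end of the step, and what barrier does the step carry? Its class: steps of two public data sets, computed anew, in which bonds between the same elements form, break and change their order in the same pattern. The reactant, `C[C:4](C)(C)[CH:1](ON)[OH:2]`, is built around C1, a carbon with four single bonds: one to a hydrogen, one to the hydroxyl oxygen O2, one to an oxygen that carries an amino group, and one to C4. C4 is the central carbon of a tert-butyl group and bears three methyl groups besides C1. O2 bears C1 and H2, and H2 is the one hydrogen on oxygen in the molecule; the other heteroatom hydrogens sit on the nitrogen of the amino group. No atom carries a formal charge, and the molecule has no ring. In the step H2 leaves O2 and goes to C4, while C4 parts from C1. At the saddle point the reacting atoms C1, O2, H2 and C4 form a ring of four atoms. Two molecules come out of the step. The four carbons of the tert-butyl unit leave as isobutane, `C[CH:4](C)C`, in which the new bond is C4-H2. C1 stays with both oxygens in `NO[CH:1]=[O:2]`: C1-O2 rises to a double bond, and C1 now bears that carbonyl oxygen, its hydrogen and the oxygen with the amino group. Counted from the minimum at the reactant end of the path: electronic energies, gas phase, geometries from B3LYP-D3(BJ)/def2-SVP throughout. From B3LYP/def2-SVP to B3LYP-D3(BJ)/def2-SVP this step's barrier goes from 78.0 kcal/mol to 78.3 kcal/mol: by +0.3 kcal/mol. In its class, 194 steps computed alike, the same change comes to 0.0 kcal/mol in the median and to between -0.4 kcal/mol and +0.4 kcal/mol in eight of ten: this step lies inside that span. A small median move, 0.0 kcal/mol: what counts on a next step of this class computed alike is the allowance, 0.4 kcal/mol around the barrier at B3LYP/def2-SVP with the median added: it held in eight of ten or more of these steps. For this step too the sum came within the allowance: 78.0 kcal/mol, 0.3 kcal/mol from its barrier at B3LYP-D3(BJ)/def2-SVP; without the median added the miss is 0.3 kcal/mol; this step is itself among the 194 steps counted.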